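`CC[C@@H]1[C@@H](C(=O)OC)[C@H:4]2[CH:7]=[N:9][C@:2]1(C)[N:8]=[N:6]2>>CC[C@@H]1[C@@H](C(=O)OC)[CH:4]=[CH:7][N:9]=[C:2]1C.[N:6]#[N:8]`

`COC(=O)[C@@H]1[C@@H](OC)[C@:2]2(C)[N:9]=[CH:7][C@H:4]1[N:6]=[N:8]2>>COC(=O)[C@@H]1[C@@H](OC)[C:2](C)=[N:9][CH:7]=[CH:4]1.[N:6]#[N:8]`

The two reactions shown share their class: either one, taken from left to right as drawn, is a retro-Diels-Alder loss of dinitrogen from the bridged adduct of an azine and an alkene or allene.

One change separates the two structures: the ring carbon bonded to C2 carries an ethyl group in the ethyl member and a methoxy group in the methoxy member. The left-hand side of each reaction is one bridged bicyclic molecule. C2 and C4 are its bridgeheads, and three two-atom bridges join them: one runs through N9 and C7, one through N8 and N6, and one through two ring carbons, among them the carbon with the changed group. The right-hand side of each reaction is two molecules. One is dinitrogen, made of N6 and N8. The other is a six-membered ring with one nitrogen atom in it. C2-N8 and N6-C4 break, and these are the bonds that are gone. N8-N6 rises to a triple bond. C2-N9 rises to a double bond. C4-C7 rises to a double bond. C7-N9 drops to a single bond. The changed group sits next to an atom whose bonds change. On the left-hand side its carbon is bonded to the bridgehead C2, which bears N8 and N9. On the right-hand side its carbon is bonded to C2 as the carbon end of the C2-N9 double bond. From C4, that carbon stands two bonds off on each side.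

The level B3LYP-D3(BJ)/def2-SVP and electronic energy are common to the four reaction energies; a difference of 1.0 kcal/mol or less is too close to call; above that, the lower reaction energy is the more negative or less positive one; the four numbers rest on the structures optimised in the gas phase; a reaction energy is, for both members, the difference between the separate, relaxed molecules of the two sides, left-hand side subtracted from right-hand side.

In the gas phase the ethyl member shows a reaction energy of -31.7 kcal/mol, the methoxy member one of -30.6 kcal/mol; the difference comes to 1.1 kcal/mol, and the lower value belongs to the ethyl member.

The reaction energies in a conductor-like polarizable continuum model of toluene are -30.6 kcal/mol (the ethyl member) and -29.1 kcal/mol (the methoxy member), so that the ethyl member lies 1.5 kcal/mol lower.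

Run the methoxy member's reaction forwards and the ethyl member's backwards, on paper: the energy of that exchange is the methoxy member's reaction energy less the ethyl member's.

From the gas phase to the conductor-like model of toluene, +1.1 kcal/mol is the shift of the ethyl member's reaction energy and +1.5 kcal/mol that of the methoxy member's; the difference was +1.1 kcal/mol and becomes +1.5 kcal/mol: a change of 0.4 kcal/mol.

Within the class (416 counted pairs from 385 reactions), one reaction energy shifts by 1.3 kcal/mol and a pair's difference by 0.2 kcal/mol (median sizes); in eight pairs out of ten the difference changes by 0.4 kcal/mol at most; ranking is possible in the gas phase for 191 pairs: in the conductor-like model of toluene the ranking comes out the same in 179, opposite in none, too close to call in 12; this pair is one of the pairs counted for the class.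

Looking ahead to the next pair of this class, take the difference in the conductor-like model of toluene to be its value in the gas phase: within 0.4 kcal/mol of that value eight times out of ten; the ranking is kept in 179 of 191 ranked pairs; a difference changes by 0.2 kcal/mol in the median, a reaction energy on its own shifts by 1.3 kcal/mol: at least twice as much; the accuracy of the continuum model is not what these counts test.

This pair's own difference changes by 0.4 kcal/mol between the two settings, within the rule's 0.4 kcal/mol; in the gas phase as in the conductor-like model of toluene, the lower reaction energy belongs to the ethyl member.

How often such an estimate holds was counted on some computed cases of the class; for further cases it may hold less often.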